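Begin at the reactant end of the path, before any bond has started to change. The step as drawn, with its reacting atoms labelled, is `C[c:11]1[n:10][n:1][cH:9][n:7][n:3]1.C[C:4](CO)=[CH2:6]>>C[C@@:11]12[N:10]=[N:1][C@@H:9]([N:7]=[N:3]1)[CH2:6][C@@:4]2(C)CO`. The step drawn here, read from left to right, is a Diels-Alder reaction of an azine with an alkene.

What do you have on the left? One molecule is a six-membered ring of four nitrogens and two carbons, a tetrazine: going round it, you meet C11, N10, N1, C9, N7 and N3. The other is an open-chain alkene with its double bond between C4 and C6.

What sits on the reacting atoms? C11 carries a methyl group and C9 carries a hydrogen. Each of these ring carbons has two ring nitrogens as neighbours: N10 and N3 flank C11, while N1 and N7 flank C9. On the alkene, C4 carries a methyl group and a hydroxymethyl group, so it has no hydrogen of its own. C6 is a methylene end with two hydrogens. The hydroxyl oxygen stands one carbon away from C4.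

Which bonds form? Two of them: C11-C4 and C9-C6. The new bond C11-C4 joins the two carbons that each carry a methyl group, and the new bond C9-C6 joins the ring carbon bearing the hydrogen to the methylene end.

Does any bond break? None does: every atom keeps the neighbours it had, and the bond orders change. In the azine, C11-N3, C11-N10, N7-C9 and N1-C9 each drop to a single bond, and N3-N7 and N10-N1 each rise to a double bond. On the alkene side, C4-C6 drops to a single bond.

What stands at the product end? You now have a bicyclic molecule with C11 and C9 as bridgeheads, joined by three bridges of two atoms each: N10 and N1, N3 and N7, C4 and C6. C11 has as neighbours its methyl group, N10, N3 and C4. C4 has its methyl group, its hydroxymethyl group, C6 and C11. The hydroxymethyl group comes through the step unchanged.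

Energies are electronic, at B3LYP-D3(BJ)/def2-SVP in the gas phase, counted from the complex of the two partners; how far a bond has come means the share made of its change in Wiberg bond order between the path's two ends. 17.2 kcal/mol up to the saddle point, -12.2 kcal/mol from end to end of the path. The saddle point has C11-C4 at 2.36 Å (bond order 0.27) and C9-C6 at 2.02 Å (bond order 0.45). At the saddle point the two forming bonds have come 39% of their way on the mean; its class, 210 steps computed alike, has a median of 42%, with eight of ten from 39% to 44%: this step lies at the lower edge of that span, within a point of its end. Cut in two at their median reaction energy, -7.0 kcal/mol, these steps part so: the more downhill half has its saddle points at a median of 41%, the other half at 43%: in this class the bonds have come less far at the saddle points of the more downhill steps; this step is of the more downhill half. Taken class by class, 87 classes computed alike: the classes' saddle points lie at a median of 27% in the third with the most downhill median reaction energies (-107.9 kcal/mol to -31.5 kcal/mol), 39% in the middle third, 51% in the third at the uphill end (-9.5 kcal/mol to +39.7 kcal/mol); this step's class, at -7.0 kcal/mol, belongs to the last third; for related steps textbooks know this direction, the more downhill the earlier the saddle point, as the Hammond postulate. In this step's class the bonds have come within 3 points of the class's median in eight of ten or more of the steps: so much to allow for on a next step of the class; less far the more downhill that next step is. For steps of this kind the more reliable ωB97M-V/def2-TZVP puts the reaction energy about 6 kcal/mol lower than B3LYP-D3(BJ)/def2-SVP does, which would make it about -18 kcal/mol for this step. At ωB97M-V/def2-TZVP the median reaction energy for this step's class would be about -13 kcal/mol in place of -7.0 kcal/mol.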